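Start on the left side of `C[C:8](=[S:1])[O:7][c:2]1ccc(-c2ccc(Cl)cc2)cc1>>C[C:8]([S:1][c:2]1ccc(-c2ccc(Cl)cc2)cc1)=[O:7]`. C8 carries a methyl group, a double bond to S1 and a single bond to O7. O7 links C8 to C2, a carbon of a benzene ring. Para to C2, that ring bears a second benzene ring, which has a chlorine para to the link. S1 is bound to C8 alone.

On the right side, S1 stands between C8 and C2, and O7 is bound to C8 alone. So C2-S1 forms and C2-O7 breaks. C8-S1 drops to a single bond, and O7-C8 rises to a double bond. The methyl group stays on C8.

As drawn, from left to right, this step is a 1,3 shift of an aryl group from oxygen to sulfur in O-aryl thiono compounds.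

The saddle point of this step and the minima on both sides were optimised at B3LYP-D3(BJ)/def2-SVP. Every other level here is a single point on those geometries. What does each of these levels do to the barrier, and how high is the barrier at each?

Here the level is B3LYP-D3(BJ)/def2-SVP in the gas phase, energies are told in electronic energy and a barrier is measured from the reactant at its lowest located minimum, save where something else is named.

What does going to the first single-point level do?

With B3LYP-D3(BJ)/def2-SVP as the reference, B3LYP/6-31G(d)//B3LYP-D3(BJ)/def2-SVP moves the barrier, counted from the reactant at its lowest located minimum, by no more than 0.1 kcal/mol, in electronic energy in the gas phase: the two values count as about the same.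

And the second single-point level?

With B3LYP-D3(BJ)/def2-SVP as the reference, B3LYP-D3(BJ)/6-31G(d)//B3LYP-D3(BJ)/def2-SVP moves the barrier, counted from the reactant at its lowest located minimum, by no more than 0.5 kcal/mol, in electronic energy in the gas phase: the two values count as about the same.

What of the third?

With B3LYP-D3(BJ)/def2-SVP as the reference, M06-2X/6-31G(d)//B3LYP-D3(BJ)/def2-SVP gives a barrier, counted from the reactant at its lowest located minimum, that is 5.8 kcal/mol higher, in electronic energy in the gas phase.

The fourth remains.

With B3LYP-D3(BJ)/def2-SVP as the reference, PBE0-D3(BJ)/def2-TZVP//B3LYP-D3(BJ)/def2-SVP gives a barrier, counted from the reactant at its lowest located minimum, that is 1.2 kcal/mol lower, in electronic energy in the gas phase.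

With the shifts told, what are the barriers themselves? They come in the same order of levels, headed by the geometry's own.

On the geometries optimised at B3LYP-D3(BJ)/def2-SVP, the saddle point's and those of the minima on both sides, the barrier in electronic energy above the reactant at its lowest located minimum in the gas phase comes to 41.6 kcal/mol at B3LYP-D3(BJ)/def2-SVP, 41.5 kcal/mol at B3LYP/6-31G(d), 41.1 kcal/mol at B3LYP-D3(BJ)/6-31G(d), 47.4 kcal/mol at M06-2X/6-31G(d) and 40.4 kcal/mol at PBE0-D3(BJ)/def2-TZVP.

One question remains, and it concerns the two ends of the path: what separates the product from the reactant at each of these levels? The level of the geometries gives a -11.1 kcal/mol reaction energy between the reactant and the product, each at its lowest located minimum, in electronic energy at B3LYP-D3(BJ)/def2-SVP in the gas phase. The first single-point level returns a -10.1 kcal/mol reaction energy between the reactant and the product, each at its lowest located minimum, in electronic energy at B3LYP/6-31G(d)//B3LYP-D3(BJ)/def2-SVP in the gas phase. The second returns a -10.5 kcal/mol reaction energy between the reactant and the product, each at its lowest located minimum, in electronic energy at B3LYP-D3(BJ)/6-31G(d)//B3LYP-D3(BJ)/def2-SVP in the gas phase. From the third comes a -8.8 kcal/mol reaction energy between the reactant and the product, each at its lowest located minimum, in electronic energy at M06-2X/6-31G(d)//B3LYP-D3(BJ)/def2-SVP in the gas phase. The fourth closes the series with a -13.5 kcal/mol reaction energy between the reactant and the product, each at its lowest located minimum, in electronic energy at PBE0-D3(BJ)/def2-TZVP//B3LYP-D3(BJ)/def2-SVP in the gas phase.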